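Start with what is on the page. The nitrile oxide is `O=[N+]([O-])c1ccc([C:3]#[N+:5][O-:2])cc1` and the alkene is `Cl[CH:4]=[CH2:6]`. C3, the carbon end of the nitrile oxide, carries the nitrophenyl ring, with the nitro group para to C3. O2 is the other end of the same unit. It has a formal negative charge and carries no substituent. N5 sits between them, triple-bonded to C3 and single-bonded to O2, with a formal positive charge. In vinyl chloride the two ends of the double bond differ as well: C4 holds the chlorine and one hydrogen, and C6 is a plain methylene end with two hydrogens.

The nitrile oxide has two different ends and the alkene has two different ends, so they can meet in two ways. Both ways close a five-membered ring of C3, N5, O2 and the two alkene carbons. In both products C3-N5 is drawn as a double bond, and C4-C6 drops to a single bond.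

One way runs `O=[N+]([O-])c1ccc([C:3]#[N+:5][O-:2])cc1.Cl[CH:4]=[CH2:6]>>O=[N+]([O-])c1ccc([C:3]2=[N:5][O:2][C@@H:4](Cl)[CH2:6]2)cc1`. In this path C3-C6 forms and O2-C4 forms. The chlorine-bearing carbon ends up bonded to oxygen, and the path goes by the name substituted carbon at oxygen. The other way runs `O=[N+]([O-])c1ccc([C:3]#[N+:5][O-:2])cc1.Cl[CH:4]=[CH2:6]>>O=[N+]([O-])c1ccc([C:3]2=[N:5][O:2][CH2:6][C@@H:4]2Cl)cc1`. Here C3-C4 forms and O2-C6 forms. The chlorine-bearing carbon ends up bonded to C3 and the methylene end to oxygen, and this path goes by the name substituted carbon at carbon.

Which way round should the alkene line up? The forecaster reasoned that the nitro group would make the acceptor orbital of the nitrile oxide the one that counted. It reasoned that this orbital would have its larger lobe on C3. The forecaster thought that the chlorine would put the larger lobe of the alkene's donor orbital on C6. Matching large lobes should pair C3 with C6 and leave O2 to close onto C4. The forecaster argued that this pairing would keep the aryl ring on C3 away from the chlorine. The other pairing would push the chlorine-bearing carbon against the aryl ring. The forecaster expected that the substituted carbon at oxygen path would have the lower barrier. It guessed a size for the gap between the two barriers as well.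

Here the level is ωB97M-V/def2-TZVP//B3LYP-D3(BJ)/def2-SVP in the gas phase, energies are told in electronic energy and a barrier is measured from the separated molecules, save where something else is named. The blind forecast that the substituted carbon at oxygen path would have the lower barrier holds: the barrier in electronic energy above the separated molecules at ωB97M-V/def2-TZVP//B3LYP-D3(BJ)/def2-SVP in the gas phase on the substituted carbon at oxygen path, 13.8 kcal/mol, is lower than that on the substituted carbon at carbon path, 15.0 kcal/mol. On the size of the gap, the blind forecast of 3.0 kcal/mol for the gap by which the substituted carbon at oxygen path would lie below the other, both barriers taken in electronic energy above the separated molecules at ωB97M-V/def2-TZVP//B3LYP-D3(BJ)/def2-SVP in the gas phase, came out 1.8 kcal/mol too large, which counts as a hit.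

Now the transition states. Bond orders are Wiberg bond orders in the IAO basis and charges are IAO charges, at B3LYP-D3(BJ)/def2-SVP. The transition state is early in both paths. On the path that joins C3 to C6, C3-C6 stands at 31% of its change in bond order at the transition state of the substituted carbon at oxygen path and O2-C4 stands at 19% of its change in bond order. Turning to the path that joins C3 to C4, C3-C4 stands at 31% of its change in bond order at the transition state of the substituted carbon at carbon path and O2-C6 stands at 26% of its change in bond order.

For the two ends of the nitrile oxide, the two paths are about the same in the charge on C3 and the charge on O2, all at the transition state. The alkene carbons are where the paths part company. With C6 facing C3, the alkene carbons carry -0.32 e on C6 at the transition state of the substituted carbon at oxygen path and -0.12 e on C4. With the partners the other way round, they carry -0.25 e on C6 at the transition state of the substituted carbon at carbon path and -0.16 e on C4.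

Back to the barriers. The substituted carbon at oxygen path is favoured over the substituted carbon at carbon path, of the paths computed, and the barrier in electronic energy above the separated molecules at ωB97M-V/def2-TZVP//B3LYP-D3(BJ)/def2-SVP in the gas phase of the substituted carbon at oxygen path lies 1.2 kcal/mol below that of the substituted carbon at carbon path. The two ring products have their own energies as well: the reaction energy in electronic energy between the separate, relaxed molecules of the two sides at ωB97M-V/def2-TZVP//B3LYP-D3(BJ)/def2-SVP in the gas phase on the substituted carbon at carbon path, -49.7 kcal/mol, is higher than that on the substituted carbon at oxygen path, -53.8 kcal/mol. There is a second pair of barriers to set beside these: the barrier in electronic energy above the separated molecules at B3LYP-D3(BJ)/def2-SVP in the gas phase on the substituted carbon at oxygen path, 8.8 kcal/mol, is lower than that on the substituted carbon at carbon path, 9.9 kcal/mol.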